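`C[N:2]1[C:4](=[O:5])[C:7](=O)[C:8](Cl)=[C:6]1c1c(F)c(F)c(F)c(F)c1F>>C/[N:2]=[C:6](\c1c(F)c(F)c(F)c(F)c1F)[C:8](Cl)=[C:7]=O.[C-:4]#[O+:5]`

`COC(OC)[C:6]1=[C:8](Cl)[C:7](=O)[C:4](=[O:5])[N:2]1C>>COC(OC)/[C:6]([C:8](Cl)=[C:7]=O)=[N:2]\C.[C-:4]#[O+:5]`

One class holds both reactions shown: taken from left to right as drawn, either one is a loss of carbon monoxide from a pyrrole-2,3-dione to an imidoylketene.

The pentafluorophenyl member and the dimethoxymethyl member have the same five-membered ring on the left-hand side: N2 carries a methyl group, C4 and C7 are carbonyl carbons side by side, C8 carries the chlorine and is double-bonded to C6, and C6 is joined to N2 to close the ring. The right-hand side of each holds two molecules, an open chain and carbon monoxide. C4 and O5 make up the carbon monoxide. The chain runs from the oxygen on C7 through C7, C8 and C6 to N2 and its methyl group.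

The bonds that are gone are N2-C4 and C4-C7, and with them the ring is gone. N2-C6 rises to a double bond, C7-C8 rises to a double bond, and C8-C6 drops to a single bond. C4-O5 is drawn double on the left-hand side and triple on the right-hand side.

One group separates the two members, and it stands on C6 on both sides of the arrow. In the pentafluorophenyl member it is a benzene ring with five fluorines, bonded to C6 through its sixth ring carbon. In the dimethoxymethyl member it is a carbon bearing two methoxy groups and a hydrogen, bonded to C6. C6 is itself an atom whose bonds change, in N2-C6 and C8-C6, so the group stands directly on a reacting atom.

The same structures, optimised at B3LYP-D3(BJ)/def2-SVP, are used for both kinds of energy, and the harmonic frequencies come from that level; reaction energies are ranked with their signs, the more negative being the lower, and not ranked at 1.0 kcal/mol or less apart; a reaction energy is, for both members, the difference between the separate, relaxed molecules of the two sides, left-hand side subtracted from right-hand side; the four reaction energies are computed at B3LYP-D3(BJ)/def2-SVP for the gas phase; in the free energies the temperature is 298.15 K and each molecule is an ideal gas at 1 atm; one molecule ends as two in both reactions: translation and rotation are gained at the cost of vibration, a gain of entropy that the free energy counts and the electronic energy does not.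

In electronic energy the reaction energy of the pentafluorophenyl member is 43.8 kcal/mol and that of the dimethoxymethyl member 46.3 kcal/mol: the pentafluorophenyl member is lower in reaction energy by 2.5 kcal/mol.

The pentafluorophenyl member has a reaction energy of 27.1 kcal/mol in free energy, the dimethoxymethyl member one of 29.7 kcal/mol, so that the pentafluorophenyl member lies 2.6 kcal/mol lower.

Run the dimethoxymethyl member's reaction forwards and the pentafluorophenyl member's backwards, on paper: the energy of that exchange is the dimethoxymethyl member's reaction energy less the pentafluorophenyl member's.

The shifts from electronic energy to free energy are -16.7 kcal/mol (the pentafluorophenyl member) and -16.6 kcal/mol (the dimethoxymethyl member); the difference reads +2.5 kcal/mol in electronic energy and +2.6 kcal/mol in free energy and so changes by 0.1 kcal/mol.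

For this class the count runs over 252 pairs, which draw on 158 reactions: 0.4 kcal/mol is the median size of a difference's change, 16.5 kcal/mol that of a reaction energy's shift; in eight pairs out of ten the change is 0.9 kcal/mol or less; ranking is possible in electronic energy for 196 pairs: in free energy the ranking comes out the same in 190, opposite in none, too close to call in 6; the pairs counted for the class include this pair.

In the case of one more pair from this class, take the difference in free energy to be its value in electronic energy: within 0.9 kcal/mol of that value eight times out of ten; of the 196 ranked pairs the ranking survives in 190; for a single reaction energy the median shift is 16.5 kcal/mol: at least twice a difference's 0.4 kcal/mol; what is measured is the change of the kind of energy, not the error of the harmonic treatment.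

Held against that rule, this pair's difference changes by 0.1 kcal/mol, within the rule's 0.9 kcal/mol; and the pentafluorophenyl member keeps the lower reaction energy from electronic energy to free energy.

How often such an estimate holds was counted on some computed cases of the class; for further cases it may hold less often.

With the geometries unchanged, a better level, ωB97M-V/def2-TZVP, gives electronic reaction energies of +33.5 kcal/mol for the pentafluorophenyl member and +36.4 kcal/mol for the dimethoxymethyl member.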